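`C[C:9](C(F)(F)F)=[CH2:2].N#Cc1cccc([C:7](=[O:3])[O:1][OH:8])c1>>C[C@:9]1(C(F)(F)F)[CH2:2][O:8]1.N#Cc1cccc([C:7]([OH:3])=[O:1])c1`

`C[C:9](Cl)=[CH2:2].N#Cc1cccc([C:7](=[O:3])[O:1][OH:8])c1>>C[C@:9]1(Cl)[CH2:2][O:8]1.N#Cc1cccc([C:7]([OH:3])=[O:1])c1`

The two reactions drawn here belong to one class: read from left to right, each is an epoxidation of an alkene by a peracid (the Prilezhaev reaction).

One group separates the two structures: on C9, the trifluoromethyl member carries a trifluoromethyl group and the chloro member carries a chlorine atom. Everything else on the drawing is shared. C9 also bears a methyl group and is double-bonded to C2, a methylene end, so each alkene has both of its substituents on one carbon. The oxidant in both reactions is a peracid: a benzene ring with a cyano group and, meta to it, the peracid group. In that group, C7 has a double bond to O3 and a single bond to O1, O1 is bonded to O8, and O8 carries H8.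

Reading the drawing as a bench chemist reads a scheme, O8 passes to the alkene. C2-O8 and C9-O8 form, while O8-O1 and O8-H8 break. H8 ends up on O3, where H8-O3 forms. C2-C9 drops to a single bond. On the acid side, C7-O3 drops to a single bond and O1-C7 rises to a double bond. The changed group therefore sits on an atom that gains a bond, and C2 is its neighbour.

One product is an epoxide, a three-membered ring of two carbons and one oxygen. Its substituted ring carbon keeps the methyl group and the varied group. The other product, common to both members, is the carboxylic acid left behind from the peracid, with its cyano group untouched.

No structure is optimised anew for the other kind of energy: geometries and harmonic frequencies are those of B3LYP-D3(BJ)/def2-SVP; at 1.0 kcal/mol or less a gap counts as too close to call; for either member a barrier is the height above the separated molecules; the level and the medium stay the same throughout: B3LYP-D3(BJ)/def2-SVP, in the gas phase; the free energies are for 298.15 K, each molecule taken as an ideal gas at 1 atm; two freely moving molecules have become one body at the saddle point, which trades translation and rotation for vibration, and the free energy counts this trade where the electronic energy does not.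

The trifluoromethyl member's barrier stands at 13.3 kcal/mol and the chloro member's at 12.2 kcal/mol in electronic energy, a gap of 1.1 kcal/mol with the chloro member as the lower.

The barriers in free energy are 24.5 kcal/mol for the trifluoromethyl member and 23.0 kcal/mol for the chloro member; between the two lies a gap of 1.5 kcal/mol, the chloro member being the lower.

With the change of the kind of energy the trifluoromethyl member's barrier moves by +11.2 kcal/mol and the chloro member's by +10.8 kcal/mol: the gap (the chloro member's barrier less the trifluoromethyl member's) goes from -1.1 kcal/mol to -1.5 kcal/mol and so moves by 0.4 kcal/mol.

Across 551 counted pairs of 404 reactions in this class, the same change of the kind of energy moves a barrier by 10.9 kcal/mol in the median and a pair's gap by 0.3 kcal/mol, sizes without sign; eight of ten gaps move by 0.8 kcal/mol or less; where the gap is called in electronic energy, in 390 pairs, the order holds in free energy in 361, turns in none and is too close to call in 29; the count holds this pair too.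

Should a further pair of this class come up, carry the gap over from electronic energy to free energy unchanged and allow 0.8 kcal/mol, which covers eight cases of ten; a barrier by itself moves by 10.9 kcal/mol in the median, at least twice as far as a gap (0.3 kcal/mol); these numbers leave aside how near the harmonic treatment comes to the truth.

This pair's own move of the gap, 0.4 kcal/mol, lies within the 0.8 kcal/mol of eight in ten; and the order stands: the lower barrier is the chloro member's in electronic energy and in free energy.

How often such an estimate holds was counted on some computed cases of the class; for further cases it may hold less often.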